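A: Two bonds are at stake in `CC(=O)OC[C:1](=[CH2:5])[CH2:2][S@@+:6](C)[CH2-:4]>>CC(=O)OC[C:1]([CH2:5][CH2:4][S:6]C)=[CH2:2]`: C5-C4 forms and C2-S6 breaks.

B: What becomes of the double bond at C1?

A: C5-C1 drops to a single bond and C1-C2 rises to a double bond. The reacting atoms form a ring of five atoms at the transition state.

B: And the charges as drawn?

A: In `[CH2:5]=[C:1](COC(C)=O)[CH2:2][S@+:6]([CH2-:4])C`, S6 carries the positive charge and C4 the negative one. In `C=C(CCSC)COC(C)=O` both charges are gone.

B: What do we call this step?

A: The step drawn here, read from left to right, is a [2,3]-sigmatropic rearrangement of an allylic sulfonium or ammonium ylide.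

B: Then the open questions. How high is the saddle point, which kind of energy is being quoted, and where does the count start?

A: Here the level is ωB97M-V/def2-TZVP//B3LYP-D3(BJ)/def2-SVP in the gas phase, energies are told in electronic energy and a barrier is measured from the reactant at its lowest located minimum, save where something else is named. The calculation gives a barrier of 7.4 kcal/mol above the reactant at its lowest located minimum, in electronic energy at ωB97M-V/def2-TZVP//B3LYP-D3(BJ)/def2-SVP in the gas phase.

B: That is the bare electronic figure. Where does the zero-point energy place the saddle point?

A: The saddle point then carries a barrier of 6.9 kcal/mol above the reactant at its lowest located minimum, in electronic energy with zero-point energy at ωB97M-V/def2-TZVP//B3LYP-D3(BJ)/def2-SVP in the gas phase.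

B: And enthalpy?

A: For enthalpy the step has a barrier of 6.6 kcal/mol above the reactant at its lowest located minimum, in enthalpy at ωB97M-V/def2-TZVP//B3LYP-D3(BJ)/def2-SVP in the gas phase.

B: What exactly is the free energy of activation?

A: The free energy of activation is the difference in free energy between the transition state and the reactant, at a given temperature and standard state.

B: What is its value for this step?

A: The harmonic treatment yields a barrier of 7.2 kcal/mol above the reactant at its lowest located minimum, in free energy (harmonic, 1 atm) at ωB97M-V/def2-TZVP//B3LYP-D3(BJ)/def2-SVP in the gas phase.

B: And the low modes?

A: Their treatment after Grimme brings a barrier of 7.2 kcal/mol above the reactant at its lowest located minimum, in free energy (low modes after Grimme, 1 atm) at ωB97M-V/def2-TZVP//B3LYP-D3(BJ)/def2-SVP in the gas phase.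

B: Now the standard state.

A: On the molar standard state, the harmonic treatment yields a barrier of 7.2 kcal/mol above the reactant at its lowest located minimum, in free energy (harmonic, 1 M) at ωB97M-V/def2-TZVP//B3LYP-D3(BJ)/def2-SVP in the gas phase. The treatment after Grimme there brings a barrier of 7.2 kcal/mol above the reactant at its lowest located minimum, in free energy (low modes after Grimme, 1 M) at ωB97M-V/def2-TZVP//B3LYP-D3(BJ)/def2-SVP in the gas phase.

B: This is one molecule, so there are no separated partners to count from. What about the minimum at the reactant end of the path?

A: From there the calculation finds a barrier of 7.4 kcal/mol above the minimum at the reactant end of the path, in electronic energy at ωB97M-V/def2-TZVP//B3LYP-D3(BJ)/def2-SVP in the gas phase.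

B: Where does the step lead?

A: The step has a reaction energy that comes to -52.2 kcal/mol between the minima at the two ends of the path, in electronic energy at ωB97M-V/def2-TZVP//B3LYP-D3(BJ)/def2-SVP in the gas phase.

B: The path has a reaction energy that comes to -55.5 kcal/mol between the minima at the two ends of the path, in electronic energy at B3LYP-D3(BJ)/def2-SVP in the gas phase.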